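`C(CN)Oc1c(C)cc(cc1C)C(=O)N(c1c(OCC)c(cc([c:1]1)N1CCCCC1)Cl)C[CH:7]=[CH2:4]`

Two labelled bonds carry this step, C4-C1 and C4-C7, in the reaction `C(CN)Oc1c(C)cc(cc1C)C(=O)N(c1c(OCC)c(cc([c:1]1)N1CCCCC1)Cl)C[CH:7]=[CH2:4]>>C1[CH:7][CH2:4][c:1]2c(cc(c(c2N1C(=O)c1cc(C)c(OCCN)c(C)c1)OCC)Cl)N1CCCCC1`. C4-C1 is the one bond drawn as new; C4-C7 is double on the left and single on the right. In kind, the step is an attack of an aryl radical on an allyl group that makes a six-membered ring. The structures show what surrounds these atoms. C1 is the ring carbon with the open valence, and it stands between the carbon bearing the piperidine nitrogen and the carbon bearing the amide nitrogen. The amide nitrogen also holds the aroyl group and the allyl chain, whose inner carbon is C7 and whose terminal methylene is C4. The ethoxy group sits on the ring carbon next to the one bearing the amide nitrogen. In the product, C7 is the carbon with the open valence and C4 is a ring methylene.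

What separates C4 from C1 in the transition structure, and how long is C4-C7 in that same structure? The optimised saddle point shows a C4-C1 separation of 2.25 Å in the transition structure and a C4-C7 distance of 1.36 Å in the transition state. Beside these, the calculation places a C4-C7 distance of 1.32 Å at the reactant end. The closed ring shows C4-C7 at 1.50 Å at the end of the path and a C4-C1 distance of 1.51 Å at the product end.

How high is the saddle point, and where does the product lie in energy? OrbMol v2 (a neural network potential) produced energies and coordinates. For these questions, gas-phase electronic energy is meant, counted from the minimum on the reactant side. The computed step has a barrier of 11.4 kcal/mol. For the product side, the calculation yields a reaction energy of -33.0 kcal/mol, between the minima at either end. One initial conformer underlies the barrier. The potential was trained to match ωB97M-V in def2-TZVPD.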